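I start with what is drawn. The molecule is `O=[CH:1][CH2:9][NH:2][NH:4][NH2:5]`. A chain of three nitrogen atoms, N2, N4 and N5, hangs on the methylene carbon C9. C9 is joined to the formyl carbon C1, which carries the oxygen. N5 is the free amino end of the chain. N2 sits next to C9, and N4 lies between the two other nitrogens.

Now the fork. Both paths cut C9-C1, and both hand a nitrogen to the formyl carbon. On path 2, written `O=[CH:1][CH2:9][NH:2][NH:4][NH2:5]>>[H]/[N:4]=[NH+:2]/[CH2-:9].O=[CH:1][NH2:5]`, the new bond is N5-C1, and N4-N5 breaks. That releases `NC=O` and leaves `[H]/[N:4]=[NH+:2]/[CH2-:9]`, drawn with a plus on N2 and a minus on C9. On path 1, written `N[NH:4][NH:2][CH2:9][CH:1]=O>>[NH:2]=[CH2:9].N[NH:4][CH:1]=O`, the new bond is N4-C1, and N4-N2 breaks. The reacting atoms form a ring of four atoms at that transition state. The fragments are `C=N` and `NNC=O`, both drawn free of formal charges.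

What would one say from the structures alone? The forecaster reasoned that the small ring of path 1 would be awkward for the migrating nitrogen. It thought that two neutral closed-shell fragments and a developing amide linkage should make up for this. The forecaster judged that the attack by the terminal nitrogen in path 2 would be geometrically more comfortable. It argued that the charge-separated fragment would be very unstable, and that this cost should be felt already as the carbon-carbon bond stretches. The forecaster expected that path 1 would have the clearly lower barrier.

I need energies now, and a convention for them: barriers are counted from the minimum at the reactant end of the path; unless something else is named they are given in electronic energy, in the gas phase, at ωB97M-V/def2-TZVP//B3LYP-D3(BJ)/def2-SVP. On the order of the two barriers, the blind forecast that path 1 would have the lower barrier does not hold: the barrier in electronic energy above the minimum at the reactant end of the path at ωB97M-V/def2-TZVP//B3LYP-D3(BJ)/def2-SVP in the gas phase on path 1, 60.7 kcal/mol, is higher than that on path 2, 44.3 kcal/mol. As for its size, the blind forecast of 20.0 kcal/mol for the gap by which path 1 would lie below the other, both barriers taken in electronic energy above the minimum at the reactant end of the path at ωB97M-V/def2-TZVP//B3LYP-D3(BJ)/def2-SVP in the gas phase, came out 36.4 kcal/mol too large.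

I write the verdict down. In the calculation, the barrier in electronic energy above the minimum at the reactant end of the path at ωB97M-V/def2-TZVP//B3LYP-D3(BJ)/def2-SVP in the gas phase of path 2 lies 16.4 kcal/mol below that of path 1. By that measure, path 2 is favoured over path 1, of the paths computed. The energies of the two product sides come next: the reaction energy in electronic energy between the minima at the two ends of the path at ωB97M-V/def2-TZVP//B3LYP-D3(BJ)/def2-SVP in the gas phase on path 2, -8.5 kcal/mol, is higher than that on path 1, -23.7 kcal/mol.

Next question: what sets the two transition states apart? One definition before that: by bond order is meant the Wiberg bond order in the IAO basis, by charge the IAO charge, at B3LYP-D3(BJ)/def2-SVP. I take the position along the path, where the transition state is central in both paths. Then the average progress of the bonds: the mean share of their change in bond order that the three forming and breaking bonds have made at the transition state of path 1, 51%, is larger than that at the transition state of path 2, 45%. I go bond by bond on path 2. There at the transition state of path 2, N5-C1 is further along than C9-C1, and N5-C1 and N4-N5 are about equally far along at the transition state of path 2. I do the same on path 1, where at the transition state of path 1, C9-C1 is less advanced than N4-C1, and at the transition state of path 1, N4-N2 is further along than C9-C1. How evenly do the bonds move in each case? The computed answer is that the synchronicity at the transition state of path 2, 0.71, is smaller than that at the transition state of path 1, 0.86.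

N4 changes its partners on both paths. I look at that atom. Its charges are computed for both saddle points: the charge on N4 at the transition state of path 2, -0.24 e, is more negative than that at the transition state of path 1, -0.18 e. Does the charge on N4 go along with the barrier here?

In this pair the lower barrier in electronic energy above the minimum at the reactant end of the path at ωB97M-V/def2-TZVP//B3LYP-D3(BJ)/def2-SVP in the gas phase goes with the more negative charge on N4 at the transition state.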